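Start at the reacting atoms and read off what each one carries in the reaction as drawn: `C[N-:7][N+:1]#[C:2]C(F)(F)F.CC(=O)O[C:3]1=[CH:8]CCC1>>CC(=O)O[C@:3]12CCC[C@H:8]1[N:7](C)[N:1]=[C:2]2C(F)(F)F`. Take the first molecule, `C[N-:7][N+:1]#[C:2]C(F)(F)F`. What sits on its three-atom chain? At one end N7 bears a methyl group and a formal negative charge. In the middle stands N1, with a formal positive charge and no substituent at all. At the other end C2 bears a trifluoromethyl group, and you can see C2 joined to N1 by a triple bond as drawn.

Now take the second molecule, `CC(=O)O[C:3]1=[CH:8]CCC1`. Its ring has five carbons: the two alkene carbons and three methylene groups. C3 bears an acetoxy group, attached through its oxygen, and a ring methylene. C8 bears a hydrogen and the other ring methylene. The two alkene carbons therefore differ: C3 has no hydrogen, and C8 has one. The ester group stands directly on a reacting atom, and so does the trifluoromethyl group on the other partner.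

The step drawn here, read from left to right, is a 1,3-dipolar cycloaddition of a nitrile imine to an alkene.

What has to happen between these atoms? Compare the two sides atom by atom. C2 must find C3, so C2-C3 forms, and N7 must find C8, so N7-C8 forms. That makes two new bonds, each joining one molecule to the other. Which bonds give way? None is drawn as breaking. C3-C8 drops to a single bond, and C2-N1 goes from the triple bond on the left to the double bond on the right. N7-N1 is drawn as a single bond on both sides.

Where does each group end up? In the product, `CC(=O)O[C@:3]12CCC[C@H:8]1[N:7](C)[N:1]=[C:2]2C(F)(F)F`, C3 carries the acetoxy group, C2, C8 and a ring methylene, and it has no hydrogen. C8 keeps its hydrogen and now holds N7. N7 keeps its methyl group, and C2 keeps its trifluoromethyl group. A new ring has closed onto the old carbocycle, which it shares through C3-C8. At the saddle point the reacting atoms form a ring of five atoms: N7, N1, C2, C3 and C8.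

A bond's progress is the share made of its change in Wiberg bond order from end to end of the path; the energies, electronic, in the gas phase, at B3LYP-D3(BJ)/def2-SVP, count from the complex of the two partners. The barrier comes to 8.3 kcal/mol, the reaction energy to -65.2 kcal/mol. At the saddle point C2-C3 measures 2.34 Å (bond order 0.23) and N7-C8 measures 2.41 Å (bond order 0.20). At the saddle point the two forming bonds have come 22% of their way on the mean; its class, 273 steps computed alike, has a median of 23%, with eight of ten from 19% to 26%: this step lies inside that span. These steps split at their median reaction energy, -56.0 kcal/mol: the more downhill half has its saddle points at a median of 22%, the other half at 25%: in this class the bonds have come less far at the saddle points of the more downhill steps; this step is of the more downhill half. Its class beside two others computed alike, in the order of their median reaction energies; each gives that median and the median of how far the bonds have come at the saddle points: this step's own class, 273 steps: -56.0 kcal/mol, 23%; 68 steps of the kind a [2+2] cycloaddition of two ketenes to a cyclobutane-1,3-dione: -27.8 kcal/mol, 39%; 71 steps of the kind a 1,3-dipolar cycloaddition of nitrous oxide to an alkene: +0.9 kcal/mol, 42%. On a next step of this step's class allow for 4 points to either side of the class's median: eight of ten or more of its steps lie within that; less far the more downhill that next step is. At the more reliable ωB97M-V/def2-TZVP the median reaction energy for the 1,3-dipolar cycloaddition of nitrous oxide to an alkene would be about -5 kcal/mol in place of +0.9 kcal/mol, so over half of the steps counted for it are downhill, not uphill.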